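Notes on one step, as drawn: `O=c1o[cH:2][cH:3][cH:8][cH:4]1.C[C:1](C)=[CH2:5]>>C[C:1]1(C)[C@H:2]2OC(=O)[C@H:4]([CH:8]=[CH:3]2)[CH2:5]1`.

The forecaster thought of the two methyl groups on C1 straight away. Those methyls should hold that end of the alkene out from the ring, while the open methylene C5 should come in freely. The forecaster reasoned that C1 would also be the more electron-rich end of the alkene, which is probably mistaken, as the methyls push the π electrons towards C5. On the ring side, it thought C2 should take up electron density from the lone pair of the neighbouring ring oxygen, which is probably mistaken too, as that lone pair enriches C3 and C4 rather than C2. The forecaster mistakenly judged that C4, next to the carbonyl, would be the electron-poorer terminus and the more accepting carbon; in this ring that terminus is C2. With a free methylene meeting what the forecaster took for an accepting carbon, the C4-C5 contact should run well ahead of its partner. The forecaster pictured C2-C1 lagging substantially, since the two methyls would keep a quaternary-to-be carbon away from a ring carbon. For the height of the climb, the forecaster argued that the alkene was unactivated and that the ring would have to give up its delocalization. It reasoned that joining two molecules would carry an entropy cost on top. Putting the methyl-bearing end on the oxygen side should cost something as well, because that would go against the electronically natural pairing. One short contact with one long contact should make an intermediate degree of bond formation overall. The forecaster concluded that the transition state would be central.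

Now the structures and the calculation. The step drawn here, read from left to right, is a Diels-Alder reaction of a 2-pyrone with an alkene. Partner A is `O=c1[cH:4][cH:8][cH:3][cH:2]o1`, which bears C2, C3, C4 and C8, and partner B is `[CH2:5]=[C:1](C)C`, which bears C1 and C5. In the drawing the carbonyl carbon stands between the ring oxygen and C4, and C2 is bonded to the ring oxygen. In the drawn product C4-C5 and C2-C1 are new bonds, and C5-C1 drops to a single bond. C8-C3 rises to a double bond, while C4-C8 and C3-C2 drop to single bonds. The product keeps the ester group as a bridge across the newly closed ring of carbons.

Geometry comes next. The optimised saddle point has C4-C5 measuring 2.22 Å at the transition state. The forecast of 2.10 Å for C4-C5 came out 0.12 Å too short, which counts as a hit. The same structure has C2-C1 measuring 2.21 Å. The forecast of 2.55 Å for C2-C1 came out 0.34 Å too long. The path ends with C4-C5 measuring 1.56 Å at the product end of the path and C2-C1 measuring 1.56 Å.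

How far have the bonds come at the saddle point? By bond order is meant the Wiberg bond order in the IAO basis, by charge the IAO charge, at B3LYP-D3(BJ)/def2-SVP. The calculation has a C4-C5 bond order of 0.38 at the transition state and a C2-C1 bond order of 0.37. In the ring and the alkene, the old bonds stand at a C8-C3 bond order of 1.48, a C4-C8 bond order of 1.36 and a C3-C2 bond order of 1.36, and the alkene bond shows a C5-C1 bond order of 1.45. On average the two forming bonds stand at 39% of their change in bond order. Turning to the look of the saddle point: the blind forecast that the transition state would be central does not hold: the saddle point is early. At the transition state, C4-C5 and C2-C1 are about equally far along, and the structure carries a synchronicity of 0.99 at the transition state. The path runs in one stage.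

Which way does charge move? Partner B has given up 0.07 e of charge at the transition state. Partner A has taken up 0.07 e of charge at the transition state. The frontier orbitals of the two molecules belong here as well: the gap from the HOMO of partner B to the LUMO of partner A at B3LYP-D3(BJ)/def2-SVP, 4.8 eV, is smaller than the gap from the HOMO of partner A to the LUMO of partner B at B3LYP-D3(BJ)/def2-SVP, 7.2 eV.

Last comes the energy of all this. Barriers are counted from the complex of the two partners; unless something else is named they are given in free energy (harmonic, 1 atm), in the gas phase, at ωB97M-V/def2-TZVP//B3LYP-D3(BJ)/def2-SVP. Bending the two molecules into their saddle-point shapes has its price: the electronic distortion energy of partner A at B3LYP-D3(BJ)/def2-SVP in the gas phase, 22.5 kcal/mol, is larger than that of partner B, 14.3 kcal/mol. Against that stands an electronic interaction energy of -18.4 kcal/mol between the two distorted partners at the transition state at B3LYP-D3(BJ)/def2-SVP in the gas phase. Across the whole path the calculation has a -15.9 kcal/mol reaction energy in free energy (harmonic, 1 atm) between the minima at the two ends of the path at ωB97M-V/def2-TZVP//B3LYP-D3(BJ)/def2-SVP in the gas phase. Now the free-energy climb itself, level by level. On the geometries optimised at B3LYP-D3(BJ)/def2-SVP, the saddle point's and those of the minima on both sides, the barrier in free energy (harmonic, 1 atm) above the complex of the two partners in the gas phase comes to 29.7 kcal/mol at B3LYP-D3(BJ)/def2-SVP, 31.7 kcal/mol at B3LYP-D3(BJ)/def2-TZVP, 32.4 kcal/mol at ωB97X-D/def2-SVP, 34.6 kcal/mol at ωB97X-D/def2-TZVP and 32.3 kcal/mol at ωB97M-V/def2-TZVP. The blind forecast of 33.0 kcal/mol for the barrier in free energy (harmonic, 1 atm) above the complex of the two partners at ωB97M-V/def2-TZVP//B3LYP-D3(BJ)/def2-SVP in the gas phase came out 0.7 kcal/mol too high, which counts as a hit.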